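Reacting atoms and what sits on them, straight from the drawing: `Brc1ccc([CH2:9][OH:4])cc1.C/[CH:2]=[N:8]/C>>Brc1ccc([CH:9]=[O:4])cc1.C[CH2:2][NH:8]C`. The step drawn here, read from left to right, is an uncatalysed transfer of two hydrogens from an alcohol to an imine. The alcohol is `[OH:4][CH2:9]c1ccc(Br)cc1`, para-bromobenzyl alcohol: C9 is a methylene carbon bearing the hydroxyl oxygen O4, the hydrogen H9, a second hydrogen and the aryl ring, with bromine para to C9 on that ring. O4 carries H4. The imine is `C/[CH:2]=[N:8]/C`: C2 has a methyl group and one hydrogen and is doubly bonded to N8, and N8 bears a methyl group. Each molecule brings one pair of reacting atoms: C9 and O4 on the alcohol, C2 and N8 on the imine. H9 passes from C9 to C2: H9-C9 breaks and H9-C2 forms. H4 passes from O4 to N8: O4-H4 breaks and H4-N8 forms. C9-O4 rises to a double bond, giving the aldehyde `[O:4]=[CH:9]c1ccc(Br)cc1`. C2-N8 drops to a single bond, giving the amine `C[CH2:2][NH:8]C`, where N8 carries an ethyl group, a methyl group and the former H4. The level is B3LYP-D3(BJ)/def2-SVP throughout, and the kind of energy is electronic; the geometries are those optimised in the gas phase, and a solvent model enters by single-point energies on them; each barrier stands above the separated molecules. This step has a barrier of 16.1 kcal/mol in the gas phase and one of 17.1 kcal/mol in a conductor-like polarizable continuum model of acetonitrile: a change of +1.0 kcal/mol. Across the 167 steps counted in this class, the shifts centre on a median of +1.3 kcal/mol, with eight of ten inside +0.6 kcal/mol to +1.9 kcal/mol; this step is one of the counted; it lies within that span. As for a further step of this class, add 1.3 kcal/mol to its barrier in the gas phase to estimate the one in the conductor-like model of acetonitrile, plus or minus 0.7 kcal/mol (so far does the span reach from its median); the margin tells how well the one medium's barrier can stand in for the other's, nothing on the continuum model's accuracy; more than half of the median shift is margin here (0.7 kcal/mol of 1.3 kcal/mol): the direction carries to a further step, the size much less so. Worked through for this step, 16.1 kcal/mol plus 1.3 kcal/mol equals 17.4 kcal/mol; the barrier computed in the conductor-like model of acetonitrile is 17.1 kcal/mol, so that 0.3 kcal/mol lies between the two, inside the margin; with nothing added the gap would be 1.0 kcal/mol. This step's gas-phase barrier is better taken from ωB97M-V/def2-TZVP, which on the same geometries gives 26.5 kcal/mol.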